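`[H]/N=[C:6](/C(=C)C)[CH2:4][CH2:9][NH2:1]`

At one end of a two-carbon chain stands C6, the carbon of an imine group whose nitrogen bears one hydrogen, and C6 also bears an isopropenyl group; at the other end, on C9, stands the primary amino group of N1. The step is written `[H]/N=[C:6](/C(=C)C)[CH2:4][CH2:9][NH2:1]>>[CH2:4]=[CH2:9].[H]/N=[C:6](/C(=C)C)[NH2:1]`. This step is classed by the bonds that change in it: a carbon-nitrogen bond forms, a carbon-carbon bond breaks, a carbon-nitrogen bond breaks and a carbon-carbon single bond becomes a double bond; the other members are steps that start from one molecule, taken from two public data sets and computed anew, that share this pattern. In the steps of one class the same bonds change and the same ones share an atom; the members have at most 10 non-hydrogen atoms. The reactant `[H]/N=[C:6](\[CH2:4][CH2:9][NH2:1])C(=C)C` is an open-chain molecule in which the reacting atoms are bonded in the sequence C6, C4, C9, N1. C4 and C9 are methylene carbons, each bearing two hydrogens, and they are joined by a single bond. C6 bears no hydrogen, and N1 bears two. C6-N1 forms between the imine carbon and the amino nitrogen. C4-C6 breaks, C9-N1 breaks, and C4-C9 rises to a double bond. At the saddle point the reacting atoms C6, C4, C9 and N1 form a ring of four atoms. The new double bond gives ethene `[CH2:4]=[CH2:9]`, with C4 and C9 as its two methylene ends. The new C6-N1 bond gives the amidine `[H]/N=[C:6](\[NH2:1])C(=C)C`, in which C6 bears the amino group of N1. Gas phase, electronic energies, barriers from the minimum at the reactant end of the path; the geometries come from B3LYP-D3(BJ)/def2-SVP. At M06-2X/def2-TZVP this step's barrier is 75.2 kcal/mol, at ωB97M-V/def2-TZVP 75.7 kcal/mol: a move by +0.5 kcal/mol. Eight of ten of the 419 steps of its class computed alike show a move between -1.2 kcal/mol and +1.2 kcal/mol, with a median of +0.1 kcal/mol: this step lies inside that span. In the median the class hardly moves, by +0.1 kcal/mol: what matters is the allowance; for a next step computed alike expect the barrier at ωB97M-V/def2-TZVP within 1.3 kcal/mol of its barrier at M06-2X/def2-TZVP plus the class's median: of the steps counted, eight of ten or more bear that out. This step's own barriers, 75.2 kcal/mol at M06-2X/def2-TZVP and 75.7 kcal/mol at ωB97M-V/def2-TZVP, differ by 0.5 kcal/mol; the class's median added gives a sum of 75.3 kcal/mol, 0.4 kcal/mol away: within the allowance. The 419 steps counted include this step.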